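`CN(C)[C:1](=[S:8])[O:9][CH2:5]/[CH:2]=[CH:4]/c1ccccc1F`

Two bonds are the business of this step: S8-C4 has to be made and O9-C5 has to be broken. Check that claim against the reaction as drawn: `CN(C)[C:1](=[S:8])[O:9][CH2:5]/[CH:2]=[CH:4]/c1ccccc1F>>CN(C)[C:1]([S:8][C@@H:4](c1ccccc1F)[CH:2]=[CH2:5])=[O:9]`. Read the left side atom by atom. C1 carries the dimethylamino group, a double bond to S8 and a single bond to O9. O9 is bonded to the methylene carbon C5, C5 is bonded to C2, and C2 is double-bonded to C4, which bears the fluorinated benzene ring. Now the right side. S8 is bonded to C4 and to C1, C1 has its double bond to O9, and C2 and C5 share the double bond at the end of the chain. So the drawing asks for changes beyond the two named bonds: C1-O9 rises to a double bond, S8-C1 drops to a single bond, C5-C2 rises to a double bond, and C2-C4 drops to a single bond.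

As drawn, from left to right, this step is a [3,3] rearrangement of an O-allylic thiono compound to the S-allylic thiolo compound, drawn as one step. At the transition state the calculation has the reacting atoms in a ring of six atoms, a chair. A drawing gives the atoms; the heights and the timing have to come from the calculation. For all the energies here, unless something else is named, an energy here is an electronic energy at B3LYP-D3(BJ)/def2-SVP in the gas phase and a barrier is counted from the minimum at the reactant end of the path. Throughout, by bond order is meant the Wiberg bond order in the IAO basis, by charge the IAO charge.

Test S8-C4 and O9-C5 directly: how long are they, and what bond orders do they carry, on the way up? 26% into the stretch of the path in which the bonds change, the electronic energy at B3LYP-D3(BJ)/def2-SVP in the gas phase stands at 25.7 kcal/mol above the minimum at the reactant end of the path; S8-C4 is 2.69 Å long (bond order 0.20), O9-C5 is 1.87 Å long (0.47). And where does the transition state lie for these two bonds? The transition state is reached at 31% of the stretch of the path in which the bonds change. How high is that saddle point, for a sceptic who wants a second opinion as well? The calculation puts the climb at a 25.9 kcal/mol barrier in electronic energy above the minimum at the reactant end of the path at B3LYP-D3(BJ)/def2-SVP in the gas phase. Beside it stands a 31.5 kcal/mol barrier in electronic energy above the minimum at the reactant end of the path at ωB97M-V/def2-TZVP//B3LYP-D3(BJ)/def2-SVP in the gas phase.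

Do S8-C4 and O9-C5 change together, or one after the other? Along the path O9-C5 changes before S8-C4. At what point of the stretch does each of them pass its midpoint? O9-C5 is half changed at 27% of the stretch of the path in which the bonds change, and S8-C4 is half changed at 51% of that stretch. The path has a single stage.

Back to S8 and C4, and to O9 and C5: what stands between each pair at the close of the stretch? 99% into the stretch of the path in which the bonds change, the electronic energy at B3LYP-D3(BJ)/def2-SVP in the gas phase stands at 8.6 kcal/mol above the minimum at the reactant end of the path; S8-C4 is 2.01 Å long (bond order 0.84), O9-C5 is 2.63 Å long (0.02). At 99% of that stretch the path is not yet at its end: the energy there lies 14.5 kcal/mol above the minimum at the product end of the path. The step as drawn comes with a reaction energy of -5.9 kcal/mol in electronic energy between the minima at the two ends of the path at B3LYP-D3(BJ)/def2-SVP in the gas phase.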